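`O=[C:7]1[CH2:2][C@:1](c2ccccc2)(c2ccccc2F)[O:5]1>>O=[C:7]=[O:5].Fc1ccccc1[C:1](c1ccccc1)=[CH2:2]`

`N#Cc1cccc([C@:1]2(c3ccccc3)[CH2:2][C:7](=O)[O:5]2)c1>>N#Cc1cccc([C:1](c2ccccc2)=[CH2:2])c1.O=[C:7]=[O:5]`

Read from left to right, both reactions drawn here are of one class: each is a loss of carbon dioxide from a beta-lactone ([2+2] cycloreversion to an alkene).

The single change between the two structures is one aryl ring on C1: the 2-fluorophenyl member carries a 2-fluorophenyl ring there, and the 3-cyanophenyl member carries a 3-cyanophenyl ring. Everything else in the drawing is shared. Each starting material is a beta-lactone, a four-membered cyclic ester. Going round the ring, the atoms are C1, C2, C7 and O5. C1 holds no hydrogen: besides its ring bonds to C2 and O5, it carries a plain phenyl ring and the aryl ring that differs. C2 is a methylene carbon, C7 is the carbonyl carbon, and O5 is the ring oxygen.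

Two bonds break in each reaction, C2-C7 and C1-O5, which lie opposite each other in the ring. C2-C1 rises to a double bond, and O5-C7 rises to a double bond.

The aryl ring that differs is bonded directly to C1, an atom whose bond to O5 breaks. In the 2-fluorophenyl member, the fluorine stands on the ring carbon next to the one bonded to C1. In the 3-cyanophenyl member, the cyano group stands one carbon further round that ring. Neither substituent is on a reacting atom.

Each reaction gives carbon dioxide, built from C7, O5 and the carbonyl oxygen. The other product is an alkene with a methylene end at C2 and both aryl rings on C1.

A gap is called only where it is larger than 1.0 kcal/mol; each structure is optimised at B3LYP-D3(BJ)/def2-SVP, and the harmonic frequencies are computed on it at the same level; the level and the medium stay the same throughout: B3LYP-D3(BJ)/def2-SVP, in the gas phase; either member's barrier starts from the reactant at its lowest located minimum; for the free energies every molecule counts as an ideal gas at 1 atm and 298.15 K.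

The barriers in electronic energy are 29.7 kcal/mol for the 2-fluorophenyl member and 28.5 kcal/mol for the 3-cyanophenyl member; between the two lies a gap of 1.2 kcal/mol, the 3-cyanophenyl member being the lower.

The 2-fluorophenyl member comes to a barrier of 27.2 kcal/mol in free energy, the 3-cyanophenyl member to one of 26.6 kcal/mol: 0.6 kcal/mol apart, and so too close to call.

The change from electronic energy to free energy moves the 2-fluorophenyl member's barrier by -2.5 kcal/mol and the 3-cyanophenyl member's by -1.9 kcal/mol; the gap between the two, counted as the 3-cyanophenyl member's barrier less the 2-fluorophenyl member's, changes from -1.2 kcal/mol to -0.6 kcal/mol, by 0.6 kcal/mol.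

Taking the counted pairs of the class together, 196 pairs of 106 reactions, 3.1 kcal/mol is the median size of a barrier's move and 0.3 kcal/mol that of a gap's; eight of ten gaps move by 0.7 kcal/mol or less; among the 151 pairs with a called gap in electronic energy the order is the same in free energy for 142, the other way round for none and too close to call for 9; this pair is among those counted.

Where a further pair of the class comes in, the gap in electronic energy stands for the gap in free energy, give or take 0.7 kcal/mol in eight cases of ten; a single barrier is another matter: its median move, 3.1 kcal/mol, is at least twice the gap's, 0.3 kcal/mol; these numbers are on the change of the kind of energy alone, not on how true the harmonic treatment is.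

This pair's own move of the gap, 0.6 kcal/mol, lies within the 0.7 kcal/mol that covers eight cases of ten; the 3-cyanophenyl member has the lower barrier in electronic energy; in free energy the two are too close to call.

How often such an estimate holds was counted on some computed cases of the class; for further cases it may hold less often.

Outside that comparison, on the same geometries, the more reliable ωB97M-V/def2-TZVP gives electronic barriers of 36.8 kcal/mol for the 2-fluorophenyl member and 36.0 kcal/mol for the 3-cyanophenyl member.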